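I start from the drawn step: `C1CC[S:8]CC1.CCC[CH2:2][Cl:9]>>CCC[CH2:2][S+:8]1CCCCC1.[Cl-:9]`. On seeing these structures the forecaster thought that the neutral sulfur S8 would attack C2 from the side opposite Cl9. The step drawn here, read from left to right, is a bimolecular alkylation of a sulfide by an alkyl halide to a sulfonium salt. Partner A is `C1CC[S:8]CC1`, which bears S8, and partner B is `CCC[CH2:2][Cl:9]`, which bears C2 and Cl9.

I read the drawing before anything else. Partner A is a ring of six atoms, five carbons and one sulfur. Partner B is an open chain of four carbons with chlorine at its end. C2 is that end carbon, and it carries a propyl chain and two hydrogens. S8-C2 forms. C2-Cl9 breaks. Two neutral molecules stand on the left. A sulfonium cation and a chloride anion stand on the right. I commit to that much and go no further on my own.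

Now the forecaster's road to a barrier. The forecaster reasoned that charge would appear where the reactants had none. The forecaster argued that a polar solvent would be essential for that reason. The forecaster judged a primary carbon to be the easiest case for attack from the back. The sulfur should act as a soft, polarizable nucleophile. Its two ring carbons were thought to add or remove little electron density. The ring was expected to hold the lone pairs of sulfur in an accessible way. Chloride should be an adequate leaving group but no excellent one. The forecaster concluded that these points would yield one figure for the barrier.

The forecaster then pictured the transition state. The forecaster expected C2-Cl9 to be stretched with charge only partly separated at that point. It reasoned that S8 should sit somewhat farther from C2 than Cl9 did since sulfur was the larger atom. Both partial bonds should be extended by comparable amounts, and the product should not lie strongly below the reactants. The forecaster concluded that the transition state would stand roughly midway along the path.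

That reasoning stops at the structures. I hold it there and open the calculation, geometry before any energy.

The bond to chlorine comes up for inspection. On the calculated path I find C2-Cl9 at 1.84 Å at the reactant end of the path. The optimised structure has C2-Cl9 at 2.40 Å at the transition state. The forecast of 2.35 Å for C2-Cl9 was 0.05 Å too short, which counts as a hit.

Now the bond to sulfur. The same structure has S8-C2 at 2.55 Å. The forecast of 2.40 Å for S8-C2 was 0.15 Å too short, which counts as a hit. The product carries S8-C2 at 1.83 Å at the product end of the path. I write those down and move on.

I also want the line of attack. The three reacting atoms make an angle S8-C2-Cl9 of 161° at the transition state.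

I want a second measure beside the lengths. Bond orders are Wiberg bond orders in the IAO basis and charges are IAO charges, at B3LYP-D3(BJ)/ma-def2-SVP (with p functions on hydrogen). How far have the two bonds come? The computed structure carries an S8-C2 bond order of 0.35 at the transition state and a C2-Cl9 bond order of 0.43. S8-C2 stands at 36% of its change in bond order. C2-Cl9 stands at 55% of its change in bond order. On average the two forming and breaking bonds stand at 46% of their change in bond order. One more number belongs here, a synchronicity of 0.80 at the transition state. As to the position on the path, the blind forecast that the transition state would be central holds: this is a central transition state. The path runs in one stage.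

Next I follow the three reacting atoms, one by one. S8 shows a charge of 0.00 e on S8 at the reactant end of the path and then a charge of 0.21 e on S8 at the transition state. For C2 I read a charge of -0.19 e on C2 at the reactant end of the path and then a charge of -0.09 e on C2 at the transition state. Cl9 closes the list with a charge of -0.19 e on Cl9 at the reactant end of the path and then a charge of -0.67 e on Cl9 at the transition state.

Now I need energies. The level is ωB97X-D/def2-TZVP//B3LYP-D3(BJ)/ma-def2-SVP (with p functions on hydrogen) in a conductor-like polarizable continuum model of acetonitrile and the energies are given in electronic energy, unless something else is named; a barrier is counted from the separated molecules; the geometries were optimised in that medium too.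

I begin with the frontier orbitals. The calculation sets the HOMO of partner A at -6.2 eV at B3LYP-D3(BJ)/ma-def2-SVP (with p functions on hydrogen) beside the LUMO of partner B at 0.1 eV at B3LYP-D3(BJ)/ma-def2-SVP (with p functions on hydrogen). For the reverse pairing it has the HOMO of partner B at -8.2 eV at B3LYP-D3(BJ)/ma-def2-SVP (with p functions on hydrogen) and the LUMO of partner A at 0.4 eV at B3LYP-D3(BJ)/ma-def2-SVP (with p functions on hydrogen). The gap from the HOMO of partner B to the LUMO of partner A at B3LYP-D3(BJ)/ma-def2-SVP (with p functions on hydrogen), 8.6 eV, is larger than the gap from the HOMO of partner A to the LUMO of partner B at B3LYP-D3(BJ)/ma-def2-SVP (with p functions on hydrogen), 6.3 eV.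

Now the two sides of the step. The drawn step comes with a reaction energy of -4.6 kcal/mol in electronic energy between the separate, relaxed molecules of the two sides at ωB97X-D/def2-TZVP//B3LYP-D3(BJ)/ma-def2-SVP (with p functions on hydrogen) in a conductor-like polarizable continuum model of acetonitrile.

What does the medium do to the climb? I take three media, one at a time. Going from the gas phase to a conductor-like polarizable continuum model of acetonitrile at B3LYP-D3(BJ)/ma-def2-SVP (with p functions on hydrogen), both on the geometries optimised in a conductor-like polarizable continuum model of acetonitrile, in electronic energy, lowers the barrier, counted from the separated molecules, by 9.8 kcal/mol. Going from the gas phase to a conductor-like polarizable continuum model of dichloromethane at B3LYP-D3(BJ)/ma-def2-SVP (with p functions on hydrogen), both on the geometries optimised in a conductor-like polarizable continuum model of acetonitrile, in electronic energy, lowers the barrier, counted from the separated molecules, by 8.7 kcal/mol. Going from the gas phase to a conductor-like polarizable continuum model of water at B3LYP-D3(BJ)/ma-def2-SVP (with p functions on hydrogen), both on the geometries optimised in a conductor-like polarizable continuum model of acetonitrile, in electronic energy, lowers the barrier, counted from the separated molecules, by 10.0 kcal/mol.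

The barrier itself remains. Keeping the structures of the saddle point and of the minima on both sides as B3LYP-D3(BJ)/ma-def2-SVP (with p functions on hydrogen) gave them, the barrier in electronic energy above the separated molecules in a conductor-like polarizable continuum model of acetonitrile is 12.4 kcal/mol at B3LYP-D3(BJ)/ma-def2-SVP (with p functions on hydrogen), 14.7 kcal/mol at B3LYP-D3(BJ)/def2-TZVP, 21.8 kcal/mol at M06-2X/def2-TZVP, 20.8 kcal/mol at ωB97M-V/def2-TZVP and 21.2 kcal/mol at ωB97X-D/def2-TZVP. The blind forecast of 27.0 kcal/mol for the barrier in electronic energy above the separated molecules at ωB97X-D/def2-TZVP//B3LYP-D3(BJ)/ma-def2-SVP (with p functions on hydrogen) in a conductor-like polarizable continuum model of acetonitrile was 5.8 kcal/mol too high.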